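Student: When the alkene `C=C(C)C` meets `N=C=O`, how does the ring of `[H]/N=C1\CC(C)(C)O1` get made, and how high is the hill?

Start with what the drawings show. In `C[C:8](C)=[CH2:5]`, the alkene carbon C8 carries two methyl groups, while its neighbour C5 is a plain methylene end. In `N=[C:2]=[O:3]`, the carbon C2 sits between a nitrogen and the oxygen O3, doubly bonded to each. In the product the nitrogen keeps its double bond to C2 and stays outside the ring, and the oxetane ring consists of C2, O3, C8 and C5. Two new bonds form, C5-C2 and C8-O3. C8-C5 drops to a single bond, and C2-O3 drops to a single bond as well. At the transition state the reacting atoms make a ring of four atoms.

Before looking at any number, consider what somebody who saw only these drawings made of them. The forecaster reasoned that C2 should be the electrophilic site because two heteroatoms flank it. It reasoned that C5 would be the nucleophilic end, because attack from there would leave positive charge on C8 with its two methyl groups. The forecaster therefore expected C5-C2 to change before C8-O3, with O3 expected to swing in only afterwards. It pictured one barrier but a path that would run in two stages in character. The forecaster thought that charge separation with nothing around to screen it would cost energy, and it guessed a barrier on those grounds. The forecaster judged that the transition state would be central, since one bond should be advanced and the other not.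

Now walk the path. Two conventions are needed: what follows is electronic energy at B3LYP-D3(BJ)/def2-SVP in the gas phase wherever nothing else is named, with each barrier counted from the complex of the two partners, and by bond order is meant the Wiberg bond order in the IAO basis, by charge the IAO charge.

Look at the two gaps that have to close, at the reactant end of the walk: 1% into the stretch of the path in which the bonds change, the electronic energy at B3LYP-D3(BJ)/def2-SVP in the gas phase stands at 21.6 kcal/mol above the complex of the two partners; C5-C2 is 2.27 Å long (bond order 0.09), C8-O3 is 2.45 Å long (0.01).

Next, keep your eye on the same two distances at the top of the hill. 47% into that stretch the energy stands at 48.5 kcal/mol; C5-C2 is 1.77 Å long (bond order 0.59), C8-O3 is 2.19 Å long (0.16). That top is where the saddle point sits: the transition state comes at 47% of the stretch of the path in which the bonds change.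

So how high is the hill? From the calculation comes a barrier of 48.5 kcal/mol in electronic energy above the complex of the two partners at B3LYP-D3(BJ)/def2-SVP in the gas phase. A single-point refinement on the same geometry yields a barrier of 49.6 kcal/mol in electronic energy above the complex of the two partners at ωB97M-V/def2-TZVP//B3LYP-D3(BJ)/def2-SVP in the gas phase.

With the path walked, each item of the forecast can be settled. On the height, the blind forecast of 27.0 kcal/mol for the barrier in electronic energy above the complex of the two partners at B3LYP-D3(BJ)/def2-SVP in the gas phase came out 21.5 kcal/mol too low. The blind forecast that the transition state would be central does not hold: judged by how far the bond changes have come, the transition state is early. As for the sequence of the two new bonds, the forecast that C5-C2 would change before C8-O3 along the path has the numbers leaning in its favour: they put C5-C2 ahead, though not by enough on every measure for a firm call. Regarding the overall shape of the path: the forecast that the path would run in two stages does not hold: the path runs in one stage.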